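`C/[N:9]=[N+:4](\C)[N-:3]c1cc(F)cc(F)c1.Cl[C:6]#[CH:1]`

Five atoms, N9, N4, N3, C6 and C1, make up the ring in which the bonds change in `C/[N:9]=[N+:4](\C)[N-:3]c1cc(F)cc(F)c1.Cl[C:6]#[CH:1]>>C[N:9]1[N:4](C)[N:3](c2cc(F)cc(F)c2)[C:6](Cl)=[CH:1]1`. One reactant is a chain of three nitrogen atoms. N9, at one end, carries a methyl group and is double-bonded to the middle atom N4, which carries another methyl group and the formal positive charge. N3, at the other end, carries the formal negative charge and a phenyl ring. That phenyl ring holds two fluorine atoms, each meta to the carbon attached to N3. The other reactant is chloroacetylene, in which a triple bond joins C6, bearing the chlorine atom, to C1, bearing a hydrogen atom. The two ends of the nitrogen chain add across this triple bond, and two bonds form: N9-C1 joins the methyl-bearing end nitrogen to the hydrogen-bearing carbon, and N3-C6 joins the phenyl-bearing end nitrogen to the chlorine-bearing carbon. The N9-N4 double bond drops to a single bond, and C1-C6 drops to a double bond. What is new in the product is a neutral ring of five atoms, in which N9, N4 and N3 each have three single bonds and no formal charge.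

A card (the numbers of one class's reactions, counted together) of this reaction's class rests on 47 reactions that we have computed ourselves; each is, as drawn, a 1,3-dipolar cycloaddition of an azimine to an alkyne; without exception they pair an azimine that bears methyl groups on its middle nitrogen and one end nitrogen and a group on the other, with a terminal alkyne; the card takes, of each reaction, the path that bonds the substituted carbon of the alkyne to the end nitrogen of the dipole that bears no methyl group; each holds 15 to 19 non-hydrogen atoms in all. The setting: electronic energy, ωB97M-V/def2-TZVP//B3LYP-D3(BJ)/def2-SVP, the gas phase; a barrier is measured from the separated molecules. Half of the card's barriers lie under 15.1 kcal/mol, half over it; the middle eight tenths reach from 11.3 kcal/mol to 17.7 kcal/mol. For a member left out, the estimate by the others' median lies 2.4 kcal/mol from its calculated barrier on the mean; it comes within two kcal/mol for 51% of the members. For this reaction, left out of the count, the card says 15.0 kcal/mol. This reaction's barrier from the calculation itself is 15.7 kcal/mol. Held against the range that eight in ten of the card's barriers fill, this barrier lies inside it. The estimate stands 0.7 kcal/mol too low, which is smaller than the 2.4 kcal/mol that the card errs by on the mean. At the saddle point, the card has N9-C1 between 1.96 Å and 2.06 Å in eight of ten reactions and estimates 2.01 Å; calculated: 2.04 Å; the card has N3-C6 between 2.24 Å and 2.46 Å in eight of ten reactions and estimates 2.33 Å; calculated: 2.32 Å. Of the two forming bonds, estimate and calculation have the same one as the longer: N3-C6.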